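`COC(=O)[C:2]1=[CH:7][C@H:1]2C[C@@H](c3cccs3)[C@@H:4]1[O:9][C:5]2=O`

C1-C5 and C4-O9 are the two bonds that have to break in `COC(=O)[C:2]1=[CH:7][C@H:1]2C[C@@H](c3cccs3)[C@@H:4]1[O:9][C:5]2=O>>COC(=O)[C:2]1=[CH:4][C@H](c2cccs2)C[CH:1]=[CH:7]1.O=[C:5]=[O:9]`. The drawing demands more than that. C1-C7 rises to a double bond, C2-C4 rises to a double bond, O9-C5 rises to a double bond, and C7-C2 drops to a single bond.

Take nothing on trust and check the atoms one by one. C1 carries one hydrogen and is joined to C7, to C5 and to the methylene carbon. C4 carries one hydrogen and is joined to C2, to O9 and to the carbon with the thiophene ring. C5 holds a doubly bonded oxygen besides O9. The ester group stands on C2. The carbon ring has six members in the reactant and six in the ring product. The departing molecule holds C5, O9 and the carbonyl oxygen, and every other heavy atom stays in the ring compound.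

As drawn, from left to right, this step is a retro-Diels-Alder loss of carbon dioxide from the bicyclic adduct of a 2-pyrone and an alkene.

The drawing leaves open how high the barrier stands, where the transition state lies and in what order the two bonds go. Those answers have to come from the calculation, and two conventions come with them. Unless something else is named, an energy here is an electronic energy at B3LYP-D3(BJ)/def2-SVP in the gas phase, and a barrier is counted from the minimum at the reactant end of the path. Bond orders are Wiberg bond orders in the IAO basis.

What lengths do C1-C5 and C4-O9 have at the opening of the stretch? At 3% of the stretch of the path in which the bonds change the electronic energy at B3LYP-D3(BJ)/def2-SVP in the gas phase is 10.4 kcal/mol above the minimum at the reactant end of the path, with C1-C5 at 1.54 Å (bond order 0.91), C4-O9 at 1.62 Å (0.82).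

How high is the barrier that C1-C5 and C4-O9 have to pass? The calculation gives a 33.0 kcal/mol barrier in electronic energy above the minimum at the reactant end of the path at B3LYP-D3(BJ)/def2-SVP in the gas phase. Beside it stands a 39.4 kcal/mol barrier in electronic energy above the minimum at the reactant end of the path at ωB97M-V/def2-TZVP//B3LYP-D3(BJ)/def2-SVP in the gas phase.

Where on the way does the transition state lie? The transition state lies at 52% of the stretch of the path in which the bonds change.

And how far have the bonds come by then? Judged by how far the bond changes have come at the transition state, 56% on average (under 40% early, over 60% late), the transition state is central; the per cent of the stretch says where it lies on the way, which is another measure.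

Do C1-C5 and C4-O9 change together, or one after the other? Along the path C1-C5 lags behind C4-O9.

At what point of the stretch is each of the two half changed? C4-O9 is half changed at 39% of the stretch of the path in which the bonds change, and C1-C5 is half changed at 57% of that stretch.

What of C1-C5 and C4-O9 past the transition state? At 77% of the stretch of the path in which the bonds change the electronic energy at B3LYP-D3(BJ)/def2-SVP in the gas phase is 24.4 kcal/mol above the minimum at the reactant end of the path, with C1-C5 at 2.14 Å (bond order 0.21), C4-O9 at 2.32 Å (0.07).

The point at 77% of that stretch is not the path's end: its energy stands 30.4 kcal/mol above the minimum at the product end of the path. The whole step has a reaction energy in electronic energy between the minima at the two ends of the path at B3LYP-D3(BJ)/def2-SVP in the gas phase that comes to -6.0 kcal/mol.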